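Take the ring in front of you, `CC(C)(C)[C@@H:3]1[CH:6]=[CH:8][CH2:2][N:5]=[N:9]1`, and name the bonds. C3-N9 breaks. C2-N5 breaks. C3-C6 rises to a double bond, and so does C8-C2, while C6-C8 drops to a single bond. N5-N9 rises to a triple bond. The drawn ring has six members, and C3 bears the tert-butyl group. What comes out of it? N5 and N9 depart as `N#N`, and the carbon atoms stay behind in the diene `C=C/C=C/C(C)(C)C`.

Now, what is open here? How high is the saddle point between this ring and its two products? And if you ask several levels of theory about one set of geometries, how many answers do you get? The barrier of one saddle point can be quoted as several numbers, all of them correct. Fix the convention before any number. What follows is electronic energy at ωB97M-V/def2-TZVP on geometries from B3LYP-D3(BJ)/def2-SVP in the gas phase wherever nothing else is named, with each barrier counted from the reactant at its lowest located minimum.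

So how high is it? The step faces a barrier in electronic energy above the reactant at its lowest located minimum at ωB97M-V/def2-TZVP//B3LYP-D3(BJ)/def2-SVP in the gas phase that comes to 12.2 kcal/mol.

Now hold the geometries still and swap only the way the energy is evaluated. Does the number stay put? On the geometries optimised at B3LYP-D3(BJ)/def2-SVP, the saddle point's and those of the minima on both sides, the barrier in electronic energy above the reactant at its lowest located minimum in the gas phase comes to 9.0 kcal/mol at B3LYP-D3(BJ)/def2-SVP, 11.0 kcal/mol at M06-2X/6-311+G(d,p), 11.6 kcal/mol at M06-2X/6-31G(d), 11.0 kcal/mol at M06-2X/def2-TZVP and 12.2 kcal/mol at ωB97M-V/def2-TZVP.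

You now have five numbers for one saddle point. What reference do you measure them against? Take the level that produced the geometries themselves. Against that reference, going from B3LYP-D3(BJ)/def2-SVP to M06-2X/6-31G(d)//B3LYP-D3(BJ)/def2-SVP, in electronic energy in the gas phase, raises the barrier, counted from the reactant at its lowest located minimum, by 2.6 kcal/mol. Next, going from B3LYP-D3(BJ)/def2-SVP to M06-2X/6-311+G(d,p)//B3LYP-D3(BJ)/def2-SVP, in electronic energy in the gas phase, raises the barrier, counted from the reactant at its lowest located minimum, by 2.0 kcal/mol. And for the third comparison, going from B3LYP-D3(BJ)/def2-SVP to M06-2X/def2-TZVP//B3LYP-D3(BJ)/def2-SVP, in electronic energy in the gas phase, raises the barrier, counted from the reactant at its lowest located minimum, by 2.0 kcal/mol.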